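In `COC(=O)[C@@H]1[C@@H](OC)[C@@H:1]2[C:7](=O)[O:2][C@H:3]1[CH:4]=[CH:5]2>>O=[C:7]=[O:2].COC(=O)[C@@H]1[C@@H](OC)[CH:1]=[CH:5][CH:4]=[CH:3]1`, a methoxy group sits on the ring carbon bonded to C1, and a methyl ester group sits on the ring carbon bonded to C3; these two substituted carbons are bonded to each other. C1 and C3 each carry one hydrogen. Three routes join C1 to C3 in the reactant: one runs through the two substituted carbons, one through C5 and C4, which share a double bond, and one through C7 and O2. C7 is a carbonyl carbon, bonded to C1 on one side and to O2 on the other, and O2 is bonded to C3. This one molecule comes apart into two. C1-C7 breaks and C3-O2 breaks, which releases C7, its carbonyl oxygen and O2 as carbon dioxide, where O2-C7 rises to a double bond. In the remaining ring, C1-C5 rises to a double bond, C4-C3 rises to a double bond, and C5-C4 drops to a single bond. C1 and C3 now each bear a hydrogen and a ring double bond in place of the lost bond to the C7 and O2 link. The organic product is a six-membered carbon ring with two double bonds separated by one single bond.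

This reaction's class has a card (the numbers of one class's reactions, counted together), which rests on 34 reactions of our own computing; each is, as drawn, a retro-Diels-Alder loss of carbon dioxide from the bicyclic adduct of a 2-pyrone and an alkene; these reactions all start from the adduct of 2-pyrone and an (E)-1,2-disubstituted alkene. Measured from the minimum at the reactant end of the path, every barrier here is an electronic energy at ωB97M-V/def2-TZVP//B3LYP-D3(BJ)/def2-SVP in the gas phase. The card's median barrier is 39.5 kcal/mol, and eight of ten of its barriers lie between 38.1 kcal/mol and 40.4 kcal/mol. The card's test on itself: each member is left out in turn and given the median of the others; the mean absolute error is 0.8 kcal/mol, and 94% of the estimates lie within two kcal/mol. The estimate for this reaction is 39.5 kcal/mol: the median of the members beside it. Computed for this reaction itself, the barrier is 37.7 kcal/mol. Of the card's barriers eight in ten fill a range, and this one lies under its lower end. The estimate is 1.8 kcal/mol too high; this miss is larger than the card's mean error, 0.8 kcal/mol. At the saddle point, for C1-C7 the card's middle eight tenths run from 1.77 Å to 1.81 Å, the card's estimate is 1.79 Å, the calculated length 1.77 Å; for C3-O2 the card's middle eight tenths run from 2.15 Å to 2.21 Å, the card's estimate is 2.18 Å, the calculated length 2.21 Å.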